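Bonds to make and break in `C[C:2](N)([O:4]O)[CH2:3][CH3:7]>>C[C:2](N)([CH3:7])[CH2:3][O:4]O`: C2-C7 and C3-O4 are to be made, C3-C7 and C2-O4 are to be broken. A carbon-carbon bond forms, a carbon-oxygen bond forms, a carbon-carbon bond breaks and a carbon-oxygen bond breaks: this step and the other members of its class, steps that start from one molecule, taken from two public data sets and computed anew, share this pattern of bonds. The sorting looks at the changing bonds and at which of them share an atom, at nothing beyond in the molecule; the members hold up to 10 non-hydrogen atoms.

The reactant is a neutral open chain of four carbons that holds no ring, and the product is an isomer of it. C2 carries no hydrogen: it bears a methyl group, an amino group, O4 and C3. O4 is the oxygen of a hydroperoxy group that is bonded to carbon, and the other oxygen of that group carries the hydrogen. C3 is a methylene carbon, bonded to C2 and to C7, and C7 is the methyl carbon at the end of the chain. C2 and C3 are neighbours, and they exchange one substituent each: C2 gives up O4 and takes C7, while C3 gives up C7 and takes O4. At the saddle point the reacting atoms C2, C3, O4 and C7 form a ring of four atoms. The product `C[C:2]([CH3:7])(N)[CH2:3][O:4]O` is new in its C2-C7 and C3-O4 bonds: C2 bears two methyl groups, the amino group and C3, and C3, a methylene carbon, bears the hydroperoxy group through O4.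

The two barriers are taken from the minimum at the reactant end of the path; one level serves throughout, B3LYP-D3(BJ)/def2-SVP, for geometries and harmonic frequencies too; free energies are for an ideal gas at 1 atm, 298.15 K; in this class one molecule passes through the saddle point. A free energy of activation holds more than the electronic barrier: the changes in zero-point energy and thermal enthalpy, and the entropy change times minus the temperature. In free energy the barrier of this step reads 84.2 kcal/mol, in electronic energy 89.6 kcal/mol: they differ by the correction, -5.4 kcal/mol. Counted over 92 of the class's steps, the correction has a median of -4.9 kcal/mol; the middle four fifths reach from -6.5 kcal/mol to -2.4 kcal/mol; the step told here lies inside that range. The rule to carry over: electronic barrier less 4.9 kcal/mol gives the barrier in free energy, within 2.5 kcal/mol for at least four in five counted steps. Checked on this step itself: 84.7 kcal/mol from the rule, 84.2 kcal/mol from the calculation, a distance of 0.5 kcal/mol, inside the margin.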